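In the reaction `N#C[C:6]1=[C:7](c2ccc(Br)cc2)[C@@H:1]2O[C@H:2]1[CH:4]=[CH:9]2>>N#C[C:6]#[C:7]c1ccc(Br)cc1.o1[cH:1][cH:9][cH:4][cH:2]1`, a cyano group sits on C6 and a para-bromophenyl group on C7, and these two carbons are joined by a double bond.

As drawn, from left to right, this step is a retro-Diels-Alder loss of an alkyne from a 7-oxanorbornadiene to a furan.

The reactant `N#C[C:6]1=[C:7](c2ccc(Br)cc2)[C@H:1]2[CH:9]=[CH:4][C@@H:2]1O2` is bicyclic. C1 and C2 are its bridgehead carbons, each bearing one hydrogen, and a single oxygen atom links them directly. C1 is bonded to C7 and C2 to C6, and this gives one two-carbon link between the bridgeheads, the link with the two substituents. C1 is also bonded to C9 and C2 to C4. C9 and C4 each bear one hydrogen and are joined by a double bond, and they form the other two-carbon link. The six carbons C1, C7, C6, C2, C4 and C9 make up a six-membered ring, and the oxygen spans it, closing two five-membered rings.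

Two bonds break in this step, C1-C7 and C2-C6. The two carbon-oxygen bonds at the bridgeheads stay in place. C6-C7 rises to a triple bond, with the cyano group still on C6 and the para-bromophenyl group still on C7; this unit is the alkyne `N#CC#Cc1ccc(Br)cc1`. C1-C9 and C4-C2 each gain double-bond character, and C9-C4 drops to a single bond. The oxygen, C1, C9, C4 and C2 now form the five-membered ring of the furan `c1ccoc1`, in which each of the four carbons bears one hydrogen.

Barriers from the reactant at its lowest located minimum, in electronic energy, in the gas phase, on geometries optimised at B3LYP-D3(BJ)/def2-SVP. 32.4 kcal/mol at B3LYP/def2-SVP, 33.0 kcal/mol at B3LYP-D3(BJ)/def2-SVP: this step's barrier moves by +0.6 kcal/mol between the two. Eight of ten of the 193 steps of its class computed alike show a move between -0.5 kcal/mol and +0.7 kcal/mol, with a median of 0.0 kcal/mol: this step lies inside that span. Between B3LYP/def2-SVP and B3LYP-D3(BJ)/def2-SVP the class's median move is small, 0.0 kcal/mol: on a next step of this class computed alike it is the allowance that counts: 0.7 kcal/mol around the barrier at B3LYP/def2-SVP with the median added, as in eight of ten or more of these steps. For this step the sum is 32.4 kcal/mol and the barrier at B3LYP-D3(BJ)/def2-SVP 33.0 kcal/mol: 0.6 kcal/mol apart, within the allowance; with nothing added the two barriers lie 0.6 kcal/mol apart; this step is itself among the 193 steps counted.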